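Note to self on the azide plus alkyne case. On seeing the structures, the forecaster thought of a cycloaddition in which both new bonds to the alkyne carbons would be made in a single event. What can be read off the drawing: the reaction is `C=CC[N:7]=[N+:5]=[N-:8].FC(F)(F)[C:2]#[CH:1]>>C=CC[n:7]1[n:5][n:8][c:2](C(F)(F)F)[cH:1]1`. N7 carries the allyl group, C2 carries the trifluoromethyl group, and C1 has only its hydrogen. N7-C1 forms and N8-C2 forms, so a five-membered ring closes, with the allyl group and the trifluoromethyl group on ring atoms that are not neighbours.

Now the reasoning behind the guesses. The forecaster reasoned that the trifluoromethyl group pulls electron density out of the alkyne, and it reasoned that the empty orbital of the alkyne would sit lower for it. The forecaster concluded that the climb should be easier than with a plain alkyl alkyne. It still expected a real cost for bending two linear molecules, so its barrier guess should be understood as a balance of these two thoughts. On geometry, the forecaster argued that a polarised partner should make the two new bonds unequal. The contact of N8 with C2 was expected to be the main electronic pairing, so that bond should be the tighter of the two at the saddle point, and the bond from N7 to C1 was expected to be the more stretched one. The forecaster judged that both contacts would still be much more stretched than the finished ring bonds. It also reasoned that the heat released on making the triazole would be great, so the saddle point should come early.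

Then the calculation. Names to keep straight: partner A is `C=CC[N:7]=[N+:5]=[N-:8]`, which bears N5, N7 and N8, and partner B is `[CH:1]#[C:2]C(F)(F)F`, which bears C1 and C2. Geometry comes up front. The optimised saddle point has an N7-C1 distance of 2.14 Å at the transition state, against an N7-C1 distance of 1.35 Å at the product end of the path. On that contact, the blind forecast of 2.30 Å for N7-C1 at the transition state is 0.16 Å longer than the calculated value. The other new bond shows an N8-C2 distance of 2.25 Å. The forecast of 2.15 Å for N8-C2 is 0.10 Å shorter than the calculated value and counts as a hit. The guess that N8-C2 would be the tighter contact did not hold, though: N7-C1 is the shorter at the saddle point.

For the energies I need the convention written down once: the level is ωB97M-V/def2-TZVP//B3LYP-D3(BJ)/def2-SVP in the gas phase and the energies are given in electronic energy, unless something else is named; a barrier is counted from the separated molecules. The whole reaction has a reaction energy in electronic energy between the separate, relaxed molecules of the two sides at ωB97M-V/def2-TZVP//B3LYP-D3(BJ)/def2-SVP in the gas phase that comes to -80.7 kcal/mol. The climb itself comes out as a 15.9 kcal/mol barrier in electronic energy above the separated molecules at ωB97M-V/def2-TZVP//B3LYP-D3(BJ)/def2-SVP in the gas phase. For the height, the blind forecast of 18.0 kcal/mol for the barrier in electronic energy above the separated molecules at ωB97M-V/def2-TZVP//B3LYP-D3(BJ)/def2-SVP in the gas phase lies 2.1 kcal/mol over the calculated value.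

The remaining question is where on the way from reactants to triazole the saddle point sits. A definition is needed here: charges are IAO charges and bond orders are Wiberg bond orders in the IAO basis, at B3LYP-D3(BJ)/def2-SVP. Bond by bond, N7-C1 stands at 23% of its change in bond order at the transition state, and N8-C2 stands at 19% of its change in bond order. Regarding the position of the saddle point: the blind forecast that the transition state would be early holds: the saddle point is early.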